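Note to self, reading the drawing: three nitrogens sit on one reacting carbon, and a methyl group and a methylene end sit on the other, `N=[C:9](N)[NH2:2].C=[CH:5]C>>[H]/N=[C:9](\N)[C:5](=C)C.[NH3:2]`. In this step, as in every member of its class, a carbon-carbon bond forms, a hydrogen-nitrogen bond forms, a carbon-hydrogen bond breaks and a carbon-nitrogen bond breaks; the members are steps that start from two molecules, all from a public data set and recomputed here. Membership goes by the changing bonds and by which of them share an atom, not by what else the molecules bear; the largest member has 10 non-hydrogen atoms. The left-hand molecule is guanidine. C9 is its central carbon, with a double bond to an imine nitrogen and single bonds to two amino groups, and N2 is the nitrogen of one of those amino groups. The other molecule is propene. C5 is its central alkene carbon, with a double bond to the methylene end, a single bond to the methyl group, and H5 as its one hydrogen. C5-H5 breaks and H5-N2 forms. C9-N2 breaks and C5-C9 forms. At the saddle point C5, H5, N2 and C9 make up a ring of four atoms. The two products are an amidine and ammonia. In the amidine, C9 now bears C5 in place of N2, and C5 bears C9 in place of H5. N2 ends up in ammonia, holding its two original hydrogens and the former H5. Counted from the separated molecules: electronic energies, gas phase, geometries from B3LYP-D3(BJ)/def2-SVP throughout. This step's barrier reads 74.2 kcal/mol at B3LYP-D3(BJ)/def2-SVP and 79.6 kcal/mol at ωB97M-V/def2-TZVP, a move by +5.4 kcal/mol. In its class, 130 steps computed alike, the same change comes to +4.6 kcal/mol in the median and to between +3.1 kcal/mol and +6.4 kcal/mol in eight of ten: this step lies inside that span. For a next step of this class computed alike, add the class's median to its barrier at B3LYP-D3(BJ)/def2-SVP and allow 1.8 kcal/mol either way for the barrier at ωB97M-V/def2-TZVP: eight of ten or more of the counted steps lay inside. Left as it stands, this step's 74.2 kcal/mol at B3LYP-D3(BJ)/def2-SVP lies 5.4 kcal/mol from its barrier at ωB97M-V/def2-TZVP; with the median added the sum reads 78.8 kcal/mol and misses by 0.8 kcal/mol: within the allowance. This step belongs to the 130 steps counted.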